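At the reactant end of the path the two partners stand as drawn on the left of this reaction: `CC[C:6]#[N+:1][N-:3]C.C[C:2](C)=[N:8]C(F)(F)F>>CC[C:6]1=[N:1][N:3](C)[C:2](C)(C)[N:8]1C(F)(F)F`.

The step drawn here, read from left to right, is a 1,3-dipolar cycloaddition of a nitrile imine to an imine.

In the nitrile imine, C6 carries an ethyl group and is triply bonded to N1, which bears the positive formal charge. N1 is joined to N3, which bears the negative formal charge and a methyl group. In the imine, C2 carries two methyl groups and is doubly bonded to N8, and N8 bears the trifluoromethyl group.

Read across the arrow, the drawing asks for two new bonds, C6-N8 and N3-C2. C6-N1 is drawn triple on the left and double on the right, and N8-C2 drops to a single bond. The product holds a ring of five atoms. Going round it, one meets C6, N1, N3, C2 and N8, with the ethyl group still on C6, the methyl group on N3, two methyl groups on C2 and the trifluoromethyl group on N8.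

The setting, unless another is named: electronic energy, B3LYP-D3(BJ)/def2-SVP, the gas phase, with a barrier measured from the complex of the two partners. Bond orders are Wiberg bond orders in the IAO basis and charges are IAO charges. The atoms to watch are the two pairs that must bond, C6 with N8 and N3 with C2. What distances and what energy does the calculation find for these two pairs on the climb? Once 25% of the stretch of the path in which the bonds change lies behind, the electronic energy at B3LYP-D3(BJ)/def2-SVP in the gas phase has come to 6.3 kcal/mol above the complex of the two partners; C6-N8 measures 2.47 Å (bond order 0.09), N3-C2 measures 2.36 Å (0.18).

Between the two partners and the ring lies the transition state. Where does the transition state lie? 38% of the stretch of the path in which the bonds change lies before the transition state.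

How far have the two forming bonds come there, by bond order? The two forming bonds have made 24% of their change in bond order at the transition state, on average: by that measure (under 40% early, over 60% late) it is early; where it lies on the way, in per cent of the stretch, is another measure. The path runs in one stage.

How high does that saddle point stand? The calculation gives a 7.3 kcal/mol barrier in electronic energy above the complex of the two partners at B3LYP-D3(BJ)/def2-SVP in the gas phase. Beside it stands a 7.9 kcal/mol barrier in electronic energy above the complex of the two partners at ωB97M-V/def2-TZVP//B3LYP-D3(BJ)/def2-SVP in the gas phase.

Beyond the transition state, the two pairs of atoms come back into view. What do C6-N8 and N3-C2 measure on the descent? Once 99% of the stretch of the path in which the bonds change lies behind, the electronic energy at B3LYP-D3(BJ)/def2-SVP in the gas phase has come to 38.2 kcal/mol below the complex of the two partners; C6-N8 measures 1.49 Å (bond order 0.95), N3-C2 measures 1.53 Å (0.92). From the point at 99% of that stretch the energy has 10.3 kcal/mol yet to fall to the minimum at the product end of the path. The computed step has a reaction energy of -48.5 kcal/mol in electronic energy between the minima at the two ends of the path at B3LYP-D3(BJ)/def2-SVP in the gas phase.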